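What could the forecaster see? The structures, the list of bonds that change, the method, the medium. What not? Any computed number. I start from the same place.

The reactant is `N[N:2]([NH2:8])[CH2:4]C[CH:3]=[O:9]`. It falls apart into `C1[CH:3]([OH:9])[CH2:4]1` and `[H]/[N:8]=[N:2]/N`. I read the changes off the drawing. C4-C3 forms. O9-H8 forms. C4-N2 breaks. N8-H8 breaks. The reacting atoms H8, N8, N2, C4, C3 and O9 make a ring of six atoms at the transition state. C4 and C3 have one methylene group between them in the chain, so the ring that closes in the alcohol has three members.

Now the forecast, kept short. The forecaster reasoned that the electrons would move around the six reacting atoms in one cyclic shift. It thought that the nitrogen fragment would provide a pull toward product. The forecaster argued that closing a three-membered ring should work against the step. It reasoned that the chain would have to bend tightly for C4 to reach C3, and that C4 would be only a weakly developed nucleophile while the nitrogen leaves. The forecaster concluded that the barrier should lie above that of ordinary fragmentations of this type. It assumed that cleavage at nitrogen would be the main motion and that the hydrogen would be roughly midway between its two heteroatoms. From that, the forecaster expected a central transition state, a stretched C4-N2 and an O9-H8 distance of a hydrogen in mid-transfer.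

I go to the geometry. I take the leaving nitrogen to begin with. The optimised structures have C4-N2 measuring 1.45 Å at the reactant end of the path and C4-N2 measuring 2.43 Å at the transition state. On this distance, the forecast of 2.05 Å for C4-N2 was 0.38 Å too short.

Next the hydrogen. Where is H8 at the saddle point? I find N8-H8 measuring 1.03 Å at the reactant end of the path and N8-H8 measuring 1.06 Å at the transition state. On the oxygen side the saddle point shows O9-H8 measuring 1.66 Å, against O9-H8 measuring 0.99 Å at the product end of the path. The blind forecast of 1.25 Å for O9-H8 at the transition state was 0.41 Å too short.

The carbon-carbon contact remains. The calculation has C4-C3 measuring 1.96 Å, and the finished ring has C4-C3 measuring 1.51 Å at the product end of the path.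

Lengths are one view. I want bond orders too. A convention is needed: bond orders are Wiberg bond orders in the IAO basis and charges are IAO charges, at B3LYP-D3(BJ)/def2-SVP. Bond by bond, C4-N2 has covered 70% of the way to its product bond order at the transition state, and C4-C3 has covered 45% of the way to its product bond order. For the two bonds to hydrogen, N8-H8 has covered 18% of the way to its product bond order, and O9-H8 has covered 16% of the way to its product bond order. As to sequence, along the path C4-C3 lags behind C4-N2, and along the path O9-H8 and N8-H8 change together. I also note that along the path the bonds change in one stage. Over the whole set, the four forming and breaking bonds have made 37% of their change in bond order on average at the transition state. On where the saddle point lies, the blind forecast that the transition state would be central does not hold: the saddle point is early.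

I check the charges on the carbon that changes partners. C4 carries -0.14 e on C4 at the reactant end of the path and -0.35 e on C4 at the transition state. The oxygen carries -0.38 e on O9 at the reactant end of the path and -0.54 e on O9 at the transition state.

What moves in the mode? The saddle point has a single imaginary frequency of 359i cm-1. Within it, of the stretching of the four forming and breaking bonds in the imaginary mode, C4-C3 makes up 45%, and of the stretching of the four forming and breaking bonds in the imaginary mode, O9-H8 makes up 42%. The forecaster's guess that cleavage at nitrogen would be the main motion does not hold for this mode.

Now the energies. I fix the convention once: energies are given in electronic energy at ωB97M-V/def2-TZVP//B3LYP-D3(BJ)/def2-SVP in the gas phase, unless something else is named, and a barrier is counted from the minimum at the reactant end of the path. The two ends of the path are separated by a 2.4 kcal/mol reaction energy in electronic energy between the minima at the two ends of the path at ωB97M-V/def2-TZVP//B3LYP-D3(BJ)/def2-SVP in the gas phase. How high is the climb? With the geometry method itself I get a barrier of 44.7 kcal/mol in electronic energy above the minimum at the reactant end of the path at B3LYP-D3(BJ)/def2-SVP in the gas phase. A second functional gives a barrier of 53.5 kcal/mol in electronic energy above the minimum at the reactant end of the path at M06-2X/def2-TZVP//B3LYP-D3(BJ)/def2-SVP in the gas phase. The reference value is a barrier of 53.9 kcal/mol in electronic energy above the minimum at the reactant end of the path at ωB97M-V/def2-TZVP//B3LYP-D3(BJ)/def2-SVP in the gas phase. Against that number, the blind forecast of 45.0 kcal/mol for the barrier in electronic energy above the minimum at the reactant end of the path at ωB97M-V/def2-TZVP//B3LYP-D3(BJ)/def2-SVP in the gas phase was 8.9 kcal/mol too low.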